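Let us start with what the drawing shows. The first molecule, `[CH:4]#[N+:1][CH2-:8]`, is a chain of three heavy atoms: C4 carries one hydrogen, N1 in the middle bears the formal positive charge, and the methylene end C8 bears the formal negative charge. The second, `C[C:3](C(F)(F)F)=[CH2:7]`, is an alkene. Its C3 carries a methyl group and a trifluoromethyl group, while C7 is a plain methylene end with only hydrogens on it.

We write the whole step as `[CH:4]#[N+:1][CH2-:8].C[C:3](C(F)(F)F)=[CH2:7]>>C[C@:3]1(C(F)(F)F)[CH2:8][N:1]=[CH:4][CH2:7]1`. Two bonds form: C4-C7 is a new bond, and C8-C3 is a new bond as well. C7-C3 drops to a single bond, and N1-C4 drops from a triple to a double bond. The product `C[C@@:3]1(C(F)(F)F)[CH2:7][CH:4]=[N:1][CH2:8]1` is a five-membered ring, in which C3 holds four carbon neighbours and has become a stereocentre. The unsubstituted end C7 is joined to C4, and the carbon with both groups is joined to C8.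

Now we need an energy, and with it a convention. For everything we write on the board from here on, barriers are counted from the separated molecules; unless something else is named they are given in electronic energy, in the gas phase, at B3LYP-D3(BJ)/def2-SVP. The saddle point and the minima on both sides were optimised at that level; every other level is a single point on those structures.

What remains open? How high is the barrier of this step? How much does the number depend on the level named beside it?

We take the shifts before the barriers, and we go through the levels name by name. Beginning with the two levels that carry the plain name, going from B3LYP-D3(BJ)/def2-SVP to B3LYP/6-31G(d)//B3LYP-D3(BJ)/def2-SVP, in electronic energy in the gas phase, raises the barrier, counted from the separated molecules, by 5.3 kcal/mol. Next in line, going from B3LYP-D3(BJ)/def2-SVP to B3LYP/def2-SVP//B3LYP-D3(BJ)/def2-SVP, in electronic energy in the gas phase, raises the barrier, counted from the separated molecules, by 6.6 kcal/mol.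

Then come the three levels with the triple-zeta basis set. For the one that keeps the name of the geometry's own level, going from B3LYP-D3(BJ)/def2-SVP to B3LYP-D3(BJ)/def2-TZVP//B3LYP-D3(BJ)/def2-SVP, in electronic energy in the gas phase, raises the barrier, counted from the separated molecules, by 2.4 kcal/mol. With the next name, going from B3LYP-D3(BJ)/def2-SVP to PBE0-D3(BJ)/def2-TZVP//B3LYP-D3(BJ)/def2-SVP, in electronic energy in the gas phase, raises the barrier, counted from the separated molecules, by 1.1 kcal/mol. With the remaining one, going from B3LYP-D3(BJ)/def2-SVP to ωB97X-D/def2-TZVP//B3LYP-D3(BJ)/def2-SVP, in electronic energy in the gas phase, raises the barrier, counted from the separated molecules, by 4.6 kcal/mol.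

Now we can put the barriers themselves side by side on the board, in that same order of levels. According to the calculations, the barrier in electronic energy above the separated molecules in the gas phase, always with the saddle point and the minima on both sides as optimised at B3LYP-D3(BJ)/def2-SVP, comes to 2.0 kcal/mol at B3LYP-D3(BJ)/def2-SVP, 7.4 kcal/mol at B3LYP/6-31G(d), 8.6 kcal/mol at B3LYP/def2-SVP, 4.5 kcal/mol at B3LYP-D3(BJ)/def2-TZVP, 3.1 kcal/mol at PBE0-D3(BJ)/def2-TZVP and 6.6 kcal/mol at ωB97X-D/def2-TZVP.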